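What could the forecaster see, and what was hidden from it? It saw the drawn structures, the list of bonds that change, and the name of the method and of the medium; it saw no number of the calculation. The reactant is `CC[N+:7](C)([O-:8])[CH:6](C)C`: N7 carries a formal positive charge and four substituents, namely an ethyl group, a methyl group, the isopropyl carbon C6 and the oxygen O8, which carries the formal negative charge. The product is `CC[N:7](C)[O:8][CH:6](C)C`, drawn without formal charges. Between the two pictures C6-N7 breaks and C6-O8 forms. N7 and O8 are bonded to each other on both sides, so the three reacting atoms make a ring of three at the saddle point.

What has to be known to guess a barrier from that alone? The forecaster reasoned that a saturated carbon shifting between two neighbouring heteroatoms is electronically unfavourable. It reasoned that C6 would have to keep some bonding to both N7 and O8 while its substituents were pushed toward a nearly planar arrangement. The forecaster thought that a secondary carbon should bear a partial positive charge at the transition state more easily than a methyl carbon would. The barrier was therefore expected to be eased by the isopropyl group but to remain a demanding one.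

What about the geometry? The forecaster expected C6-N7 to be considerably stretched at the transition state and C6-O8 to be still long. It reasoned that both partner atoms are small and that the migrating carbon should be near planar. The forecaster judged that the two distances would be alike and both removed from their bonded values, so it expected breaking and forming to run roughly level. It concluded that the transition state would be central.

Now to the calculation, geometry to begin with. How long are the two changing bonds at the saddle point? The calculation gives C6-N7 at 1.96 Å and C6-O8 at 2.02 Å at the transition state. Lengths alone do not tell how much bonding is left, and a word on definitions is needed here: the bond orders are of Wiberg's kind, in the IAO basis and the charges are IAO charges, at B3LYP-D3(BJ)/def2-SVP on the data set's geometries. On that footing the calculation gives a bond order of 0.39 for C6-N7 at the transition state and a bond order of 0.36 for C6-O8. On each bond's share of its change: C6-N7 has made 57% of its change in bond order, and C6-O8 has made 34% of its change in bond order. By this measure breaking runs ahead of forming, where the forecaster had expected the two to run roughly level. On the average of both: the two forming and breaking bonds have made 45% of their change in bond order on average. Where does the charge sit in that picture? The calculation puts 0.15 e on C6, 0.01 e on N7 and -0.63 e on O8.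

How high is the barrier? A convention has to be fixed beforehand: energies are given in electronic energy at B3LYP-D3/TZVP in the gas phase, unless something else is named, and a barrier is counted from the reactant as the data set optimised it on its own. The saddle point and the energies, at B3LYP-D3/TZVP, come from the RGD1 data set, which assigned the saddle point to this reaction with a trained classifier and reports no path followed from it at a DFT level; ours, on the data set's geometries, are the bond orders and charges, at B3LYP-D3(BJ)/def2-SVP. The data set lists this step in the opposite direction: the side told here as the reactant is the one that it lists as the product, and the barrier told here is counted from the data set's own energies of the saddle point and of that side. With that said, the calculation gives a barrier in electronic energy at B3LYP-D3/TZVP in the gas phase (above the reactant as the data set optimised it on its own) that comes to 55.5 kcal/mol. Where does the product stand? The calculation gives a reaction energy of -15.6 kcal/mol in electronic energy at B3LYP-D3/TZVP in the gas phase (between the molecules of the two sides, each as the data set optimised it on its own). For the way back it gives a 71.1 kcal/mol reverse barrier in electronic energy at B3LYP-D3/TZVP in the gas phase (above the product as the data set optimised it on its own).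

That leaves the verdicts, item by item. On the breaking bond: the blind forecast of 2.15 Å for C6-N7 at the transition state was 0.19 Å too long. On the forming bond: the forecast of 2.05 Å for C6-O8 was 0.03 Å too long, which counts as a hit. On the look of the saddle point: the blind forecast that the transition state would be central holds: the saddle point is central. On the barrier: the blind forecast of 40.0 kcal/mol for the barrier in electronic energy at B3LYP-D3/TZVP in the gas phase (above the reactant as the data set optimised it on its own) was 15.5 kcal/mol too low.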